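At the reactant end of the path two separate molecules lie side by side: `[CH:2]#[N+:6][CH2-:5]` and `O=[N+]([O-])/[CH:3]=[CH:7]/C1CC1`. The first is a chain of three heavy atoms, C2, N6 and C5, in which N6 carries a formal positive charge and the methylene carbon C5 a formal negative one. The second is an alkene, C3 joined to C7 by a double bond, with a nitro group on C3 and a cyclopropyl ring on C7. The product, `O=[N+]([O-])[C@@H:3]1[CH:2]=[N:6][CH2:5][C@H:7]1C1CC1`, is a five-membered ring built from C3, C2, N6, C5 and C7. Reading the two sides against each other gives the list of changes. C2-C3 forms, and C5-C7 forms. C3-C7 drops to a single bond, so the former alkene carbons become the two stereocentres of the ring, one bearing the nitro group and the other the cyclopropyl ring. The drawn triple bond between C2 and N6 ends as a double bond inside the ring, and the formal charges on N6 and C5 are gone.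

The structures leave several things open. Does the ring close in one stage, or is there a stop on the way? Where on the path does the transition state lie? How high is the barrier? How far has each of the two new bonds come at a given point of the path?

A scale for the bonds is needed, and here bond orders are Wiberg bond orders in the IAO basis. On the shape of the profile, the path has a single stage. Any statement on height needs a convention: energies are given in electronic energy at B3LYP-D3(BJ)/def2-SVP in the gas phase, unless something else is named, and a barrier is counted from the complex of the two partners. As for the position of the saddle point, the transition state lies at 34% of the stretch of the path in which the bonds change; judged by how far the bond changes have come, the transition state is early. The climb to it is a barrier in electronic energy above the complex of the two partners at B3LYP-D3(BJ)/def2-SVP in the gas phase that comes to 7.4 kcal/mol. A single-point energy on the same geometries yields a barrier in electronic energy above the complex of the two partners at ωB97M-V/def2-TZVP//B3LYP-D3(BJ)/def2-SVP in the gas phase that comes to 8.4 kcal/mol.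

Beyond the saddle point the things to look at are the two contacts between the fragments, from C2 to C3 and from C5 to C7, with their lengths and bond orders, and the energy that goes with them. In the calculation, at 50% of the stretch of the path in which the bonds change the electronic energy at B3LYP-D3(BJ)/def2-SVP in the gas phase is 3.6 kcal/mol above the complex of the two partners, with C2-C3 at 2.29 Å (bond order 0.38), C5-C7 at 2.15 Å (0.52). How far along is each new bond in its own change? For the one at the nitro-bearing carbon, C2-C3 reaches half of its change at 58% of the stretch of the path in which the bonds change. For the one at the cyclopropyl-bearing carbon, C5-C7 reaches half of its change at 48% of that stretch.

What remains to be examined is the product end of the stretch. There the five ring atoms are all connected, and the question is what lengths and bond orders the two new bonds show, and where the energy stands relative to the complex. Close to the end of the stretch, at 98% of the stretch of the path in which the bonds change the electronic energy at B3LYP-D3(BJ)/def2-SVP in the gas phase is 48.6 kcal/mol below the complex of the two partners, with C2-C3 at 1.70 Å (bond order 0.89), C5-C7 at 1.64 Å (0.94).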